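`C=C/[CH:5]=[N+:7](/C)[CH2-:1].CC(C)[C:3]#[CH:8]>>C=C[C@@H:5]1[N:7](C)[CH2:1][C:3](C(C)C)=[CH:8]1`

`C=C/[CH:5]=[N+:7](/C)[CH2-:1].CO[C:3]#[CH:8]>>C=C[C@H:5]1[N:7](C)[CH2:1][C:3](OC)=[CH:8]1`

Taken from left to right as drawn, each of the two reactions is a 1,3-dipolar cycloaddition of an azomethine ylide to an alkyne.

Same in the isopropyl member and the methoxy member: the left-hand side pairs one azomethine ylide with a terminal alkyne. The ylide is an open chain. C1 is a methylene end with a formal negative charge, N7 carries a formal positive charge and a methyl group, and C5 is double-bonded to N7 and bears a vinyl group. In the alkyne, C8 is the end carbon with its hydrogen and C3 is the inner carbon. The right-hand side of each reaction is one molecule with a five-membered ring of C5, N7, C1, C3 and C8. Two bonds form, C5-C8 and C1-C3, and they close the ring. C5-N7 drops to a single bond. C8-C3, a triple bond on the left-hand side, is a double bond on the right-hand side. The formal charges on N7 and C1 are gone.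

The one thing changed from member to member is the group on C3. The isopropyl member has an isopropyl group there, joined through its central carbon; the methoxy member has a methoxy group, joined through its oxygen. On each side the group sits directly on C3, an atom whose bonds change: on the left-hand side it is on the alkyne carbon, on the right-hand side on the ring carbon that holds C1-C3 and C8-C3.

Which member has the lower, that is the more negative, reaction energy is said only for differences above 1.0 kcal/mol; the reaction energies compared are electronic ones, for the gas phase; the four numbers rest on the structures optimised at B3LYP-D3(BJ)/def2-SVP; both reaction energies are defined alike: the difference between the separate, relaxed molecules of the two sides, with the left-hand side subtracted.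

At B3LYP-D3(BJ)/def2-SVP, -76.8 kcal/mol is computed as the reaction energy of the isopropyl member, -87.5 kcal/mol as that of the methoxy member; the two differ by 10.7 kcal/mol, with the methoxy member the lower.

The isopropyl member's reaction energy at ωB97M-V/def2-TZVP amounts to -81.7 kcal/mol, the methoxy member's to -93.3 kcal/mol: a difference of 11.6 kcal/mol, and the methoxy member lies lower.

On paper, the methoxy member's reaction forwards and the isopropyl member's backwards add up to an exchange, whose energy is the methoxy member's reaction energy less the isopropyl member's.

On going from B3LYP-D3(BJ)/def2-SVP to ωB97M-V/def2-TZVP the reaction energy of the isopropyl member shifts by -4.9 kcal/mol, the one of the methoxy member by -5.8 kcal/mol; the difference was -10.7 kcal/mol and becomes -11.6 kcal/mol: a change of 0.9 kcal/mol.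

The count for this class covers 876 pairs built from 582 reactions: by size, reaction energies shift by 3.6 kcal/mol in the median and differences change by 0.9 kcal/mol; eight in ten differences change by no more than 2.0 kcal/mol; 763 pairs can be ranked at B3LYP-D3(BJ)/def2-SVP, and at ωB97M-V/def2-TZVP the ranking is unchanged in 737, reversed in 1 and lost, as too close, in 25; this pair was itself counted for the class.

If a pair is a new one of this class, take the difference at ωB97M-V/def2-TZVP to be its value at B3LYP-D3(BJ)/def2-SVP: within 2.0 kcal/mol of that value eight times out of ten; in 737 of the 763 ranked pairs the lower member stays the same; for a single reaction energy the median shift is 3.6 kcal/mol: at least twice a difference's 0.9 kcal/mol; whether either level is right in itself, these counts do not say.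

For this pair the rule is off by 0.9 kcal/mol, a miss within the 2.0 kcal/mol that covers eight pairs in ten; the ranking is the same both times: the methoxy member lies lower at B3LYP-D3(BJ)/def2-SVP and at ωB97M-V/def2-TZVP.

How often such an estimate holds was counted on some computed cases of the class; for further cases it may hold less often.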